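`CN(C)C(=O)[C:9]1=[CH:10][C@@H:3]2[CH:8]=[CH:6][C@H:7]1[C:4](=O)[O:2]2`

Start with the drawing. The dimethylamide group sits on C9, and C9 is bonded directly to C7, one bridgehead of the bicycle. The other bridgehead, C3, carries the ring oxygen O2. The carbonyl carbon C4 joins O2 back to C7, and this lactone bridge is the part that will leave. The carbon ring of the bicycle has six members. It is drawn with two double bonds, C9-C10 and C6-C8.

The step as drawn is `CN(C)C(=O)[C:9]1=[CH:10][C@@H:3]2[CH:8]=[CH:6][C@H:7]1[C:4](=O)[O:2]2>>O=[C:4]=[O:2].CN(C)C(=O)[c:9]1[cH:7][cH:6][cH:8][cH:3][cH:10]1`.

The step drawn here, read from left to right, is a retro-Diels-Alder loss of carbon dioxide from the bicyclic adduct of a 2-pyrone and an alkyne.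

Both C7-C4 and C3-O2 break. O2-C4 rises to a double bond in the carbon dioxide, and the carbon ring ends up as the benzene ring of the amide, with the dimethylamide group still on C9.

From these structures one would expect the reaction to give off energy. The forecaster reasoned that a bicyclic lactone would give a flat benzene ring and a very stable linear molecule. It expected the lactone carbonyl to pick up a second strong carbon-oxygen pi bond. For the climb, the forecaster thought that the growing benzene ring should already help at the transition state. It reasoned that the departing molecule is neutral and closed-shell, so that no separation of charge should be needed.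

Now the energies. What follows is electronic energy at ωB97M-V/def2-TZVP on geometries from B3LYP-D3(BJ)/def2-SVP in the gas phase wherever nothing else is named, with each barrier counted from the reactant at its lowest located minimum. The saddle point stands at a 19.2 kcal/mol barrier in electronic energy above the reactant at its lowest located minimum at ωB97M-V/def2-TZVP//B3LYP-D3(BJ)/def2-SVP in the gas phase. The blind forecast of 27.0 kcal/mol for the barrier in electronic energy above the reactant at its lowest located minimum at ωB97M-V/def2-TZVP//B3LYP-D3(BJ)/def2-SVP in the gas phase was 7.8 kcal/mol too high.

From where is that climb counted? This step starts from one molecule, so the count begins with that molecule alone. The path offers a starting point of its own, and the calculation shows a 19.2 kcal/mol barrier in electronic energy above the minimum at the reactant end of the path at ωB97M-V/def2-TZVP//B3LYP-D3(BJ)/def2-SVP in the gas phase.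

Now keep the structures and change the method. With the saddle point and the minima on both sides kept as optimised at B3LYP-D3(BJ)/def2-SVP, the barrier in electronic energy above the reactant at its lowest located minimum in the gas phase comes to 14.5 kcal/mol at B3LYP-D3(BJ)/def2-SVP, 14.8 kcal/mol at B3LYP/6-31G(d), 18.3 kcal/mol at PBE0-D3(BJ)/def2-SVP, 19.9 kcal/mol at ωB97X-D/def2-SVP and 19.2 kcal/mol at ωB97M-V/def2-TZVP. One change at a time, going from B3LYP-D3(BJ)/def2-SVP to B3LYP/6-31G(d)//B3LYP-D3(BJ)/def2-SVP, in electronic energy in the gas phase, moves the barrier, counted from the reactant at its lowest located minimum, by 0.3 kcal/mol, which counts as about the same. Next, going from B3LYP-D3(BJ)/def2-SVP to PBE0-D3(BJ)/def2-SVP//B3LYP-D3(BJ)/def2-SVP, in electronic energy in the gas phase, raises the barrier, counted from the reactant at its lowest located minimum, by 3.8 kcal/mol. The third comparison is this: going from B3LYP-D3(BJ)/def2-SVP to ωB97X-D/def2-SVP//B3LYP-D3(BJ)/def2-SVP, in electronic energy in the gas phase, raises the barrier, counted from the reactant at its lowest located minimum, by 5.4 kcal/mol.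

One variable remains, the surrounding medium. Going from the gas phase to a conductor-like polarizable continuum model of acetonitrile at B3LYP-D3(BJ)/def2-SVP, in electronic energy, lowers the barrier, counted from the reactant at its lowest located minimum, by 1.2 kcal/mol, and going from the gas phase to the SMD (solvation model based on density) continuum model of acetonitrile at B3LYP-D3(BJ)/def2-SVP, in electronic energy, lowers the barrier, counted from the reactant at its lowest located minimum, by 1.2 kcal/mol. For the other medium, going from the gas phase to a conductor-like polarizable continuum model of toluene at B3LYP-D3(BJ)/def2-SVP, in electronic energy, moves the barrier, counted from the reactant at its lowest located minimum, by 0.6 kcal/mol, which counts as about the same, and going from the gas phase to the SMD (solvation model based on density) continuum model of toluene at B3LYP-D3(BJ)/def2-SVP, in electronic energy, moves the barrier, counted from the reactant at its lowest located minimum, by 0.6 kcal/mol, which counts as about the same.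

Now to where the step leads. The path ends with a reaction energy in electronic energy between the minima at the two ends of the path at B3LYP-D3(BJ)/def2-SVP in the gas phase that comes to -52.4 kcal/mol. The calculation also shows a reaction energy in electronic energy between the minima at the two ends of the path at ωB97M-V/def2-TZVP//B3LYP-D3(BJ)/def2-SVP in the gas phase that comes to -47.2 kcal/mol. The two sides show a reaction energy in electronic energy between the separate, relaxed molecules of the two sides at ωB97M-V/def2-TZVP//B3LYP-D3(BJ)/def2-SVP in the gas phase that comes to -44.0 kcal/mol. The blind forecast of -48.0 kcal/mol for the reaction energy in electronic energy between the separate, relaxed molecules of the two sides at ωB97M-V/def2-TZVP//B3LYP-D3(BJ)/def2-SVP in the gas phase was 4.0 kcal/mol too low.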